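`CO[C:8](=[CH2:9])[O:4][CH2:1][C:2](C(=O)N(C)C)=[CH2:3]>>CO[C:8]([CH2:9][CH2:3][C:2](C(=O)N(C)C)=[CH2:1])=[O:4]`

`CO[C:8]([O:4][CH2:1][C:2](OC(F)(F)F)=[CH2:3])=[CH2:9]>>CO[C:8](=[O:4])[CH2:9][CH2:3][C:2](OC(F)(F)F)=[CH2:1]`

The pair shown is made of two reactions of a single class: from left to right as drawn, a Claisen-type [3,3]-sigmatropic rearrangement of an allyl vinyl or allyl aryl ether, sulfide or amine each time.

The dimethylcarbamoyl member and the trifluoromethoxy member share one frame of reacting atoms, labelled alike. On the left-hand side of each stands an open-chain ether. There, C8 carries a methoxy group, O4 and a double bond to the methylene end C9, and O4 leads through the methylene C1 to C2, which has a double bond to the methylene end C3. On the right-hand side of each stands a methyl ester: C8 is the ester carbon, and a chain runs from it through C9 and C3 to C2, which carries the methylene end C1 by a double bond. In both reactions the C9-C3 bond forms and the O4-C1 bond breaks. C8-O4 rises to a double bond, and so does C1-C2. C9-C8 drops to a single bond, and so does C2-C3. The one group that is changed is the group on C2: a dimethylcarbamoyl group in the dimethylcarbamoyl member, a trifluoromethoxy group in the trifluoromethoxy member. On both sides of each reaction that group sits directly on C2, an atom whose bonds change.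

Structures are not part of the comparison: reactants and products are those optimised at B3LYP-D3(BJ)/def2-SVP for both levels; only the level changes; the reaction energies stay electronic and in the gas phase; either member's reaction energy is a difference between the reactant and the product, each at its lowest located minimum: right-hand side less left-hand side; reaction energies are ranked with their signs, the more negative being the lower, and not ranked at 1.0 kcal/mol or less apart.

At B3LYP/def2-SVP the reaction energy of the dimethylcarbamoyl member is -36.3 kcal/mol and that of the trifluoromethoxy member -38.3 kcal/mol; the two differ by 2.0 kcal/mol, with the trifluoromethoxy member the lower.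

For the reaction energy at B3LYP-D3(BJ)/def2-SVP the calculation returns -38.2 kcal/mol for the dimethylcarbamoyl member and -37.3 kcal/mol for the trifluoromethoxy member; with a difference of 0.9 kcal/mol no lower member is named.

Subtracting the dimethylcarbamoyl member's reaction energy from the trifluoromethoxy member's gives the energy of a formal exchange: the trifluoromethoxy member's reaction forwards, the dimethylcarbamoyl member's backwards.

From B3LYP/def2-SVP to B3LYP-D3(BJ)/def2-SVP, -1.9 kcal/mol is the shift of the dimethylcarbamoyl member's reaction energy and +1.0 kcal/mol that of the trifluoromethoxy member's; that takes the difference from -2.0 kcal/mol to +0.9 kcal/mol: a change of 2.9 kcal/mol.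

Within the class (1,479 counted pairs from 1,517 reactions), signs aside, the median is 1.5 kcal/mol for a reaction energy's shift and 0.7 kcal/mol for a difference's change, and 1.5 kcal/mol bounds the change in eight pairs out of ten; a lower member is named at B3LYP/def2-SVP in 1,088 pairs; at B3LYP-D3(BJ)/def2-SVP that member stays lower in 931, gives way in 5, and the call is too close in 152; that count includes this pair.

Looking ahead to the next pair of this class, the difference at B3LYP-D3(BJ)/def2-SVP can be put equal to the one at B3LYP/def2-SVP, a rule that is off by 1.5 kcal/mol or less eight times out of ten; the ranking is kept in 931 of 1,088 ranked pairs; the 0.7 kcal/mol of a difference compares with 1.5 kcal/mol for a reaction energy on its own: at least double; whether either level is right in itself, these counts do not say.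

Carried over unchanged, this pair's difference would be off by 2.9 kcal/mol, outside the 1.5 kcal/mol allowed; and a ranking is possible at B3LYP/def2-SVP (the trifluoromethoxy member lower) but not at B3LYP-D3(BJ)/def2-SVP.

How often such an estimate holds was counted on some computed cases of the class; for further cases it may hold less often.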